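Let us begin with what the forecaster could see: the drawn structures, the bonds that change, and the setting of the calculation. It could see none of the calculation's numbers.

We put the step on the board: `CCC[C:7]1=[CH:3][CH2:5]N(C(C)=O)[CH2:8]1>>CCC[c:7]1[cH:3][cH:5]n(C(C)=O)[cH:8]1.[H][H]`. The step drawn here, read from left to right, is a loss of dihydrogen from a five-membered ring (a 1,4-elimination across the ring).

Let us read the labels round the ring. The nitrogen carries the acetyl group and is joined to C8 and C5. C8 is joined to C7, C7 to C3, and C3 to C5. Counting round, we have five ring atoms. C7 carries the propyl group, and C3-C7 is the ring double bond as drawn. H8 stands on C8, and H5 stands on C5. Two bonds break, H5-C5 and C8-H8, and one forms, H5-H8.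

The forecaster pictured the two hydrogens approaching each other across the ring as H5-C5 and C8-H8 stretch. The forecaster expected the propyl group and the acetyl group to have only a weak effect on the barrier. The forecaster reasoned that the price of the step would lie in breaking those two bonds to a large degree while H5-H8 would still be unformed. At the saddle point C8-H8 should be clearly stretched, and H5-H8 should stand close to its final length, though somewhat longer. The forecaster judged the transition state central. It reasoned that the molecule would be well along the coordinate, and that the hydrogens would not yet be a free molecule.

Now we turn to the calculation. The setting, unless another is named: free energy (harmonic, 1 M), ωB97M-V/def2-TZVP//B3LYP-D3(BJ)/def2-SVP, the gas phase, with a barrier measured from the reactant at its lowest located minimum. For the climb out of the reactant, the calculation gives a barrier of 56.5 kcal/mol above the reactant at its lowest located minimum, in free energy (harmonic, 1 M) at ωB97M-V/def2-TZVP//B3LYP-D3(BJ)/def2-SVP in the gas phase. The blind forecast of 46.0 kcal/mol for the barrier in free energy (harmonic, 1 M) above the reactant at its lowest located minimum at ωB97M-V/def2-TZVP//B3LYP-D3(BJ)/def2-SVP in the gas phase came out 10.5 kcal/mol too low. For the step as a whole, we write down a reaction energy of 5.3 kcal/mol between the separate, relaxed molecules of the two sides, in free energy (harmonic, 1 M) at ωB97M-V/def2-TZVP//B3LYP-D3(BJ)/def2-SVP in the gas phase.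

Let us look at the geometry of the saddle point, bond by bond. Take C8-H8. The path carries us from a C8-H8 distance of 1.11 Å at the reactant end of the path to a C8-H8 distance of 1.51 Å at the transition state. The forecast of 1.45 Å for C8-H8 came out 0.06 Å too short, which counts as a hit. On the other side of the ring, the path carries us from an H5-C5 distance of 1.11 Å at the reactant end of the path to an H5-C5 distance of 1.52 Å at the transition state. H5-C5 at the transition state, 1.52 Å, and C8-H8, 1.51 Å, are about the same. Between the two hydrogens, the optimised structure has an H5-H8 distance of 1.09 Å at the transition state, and we set that beside an H5-H8 distance of 0.76 Å at the product end of the path. The blind forecast of 0.95 Å for H5-H8 at the transition state came out 0.14 Å too short.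

Distances alone leave us asking how far each bond has come. For that question, by bond order is meant the Wiberg bond order in the IAO basis, by charge the IAO charge, at B3LYP-D3(BJ)/def2-SVP. The saddle point has an H5-C5 bond order of 0.47 at the transition state, a C8-H8 bond order of 0.47 and an H5-H8 bond order of 0.41. Inside the ring, the computed structure has a C3-C7 bond order of 1.60, a C5-C3 bond order of 1.24 and a C7-C8 bond order of 1.22.

Next we compare charges, atom by atom. For the first departing hydrogen we set H5 with a charge of 0.12 e at the reactant end of the path beside H5 with a charge of -0.01 e at the transition state. For its partner we set H8 with a charge of 0.14 e at the reactant end of the path beside H8 with a charge of 0.00 e at the transition state. On the ring, we pair C5 with a charge of -0.14 e at the reactant end of the path with C5 with a charge of -0.09 e at the transition state. The other carbon gives C8 with a charge of -0.14 e at the reactant end of the path and C8 with a charge of -0.09 e at the transition state.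

Now we ask how the changes are shared out along the path. The path runs in one stage, and along the path H5-C5 and C8-H8 change together. H5-C5 stands at 50% of its change in bond order at the transition state, and C8-H8 stands at 49% of its change in bond order. H5-H8 stands at 41% of its change in bond order. The three forming and breaking bonds have made 47% of their change in bond order on average, and the calculation has a synchronicity of 0.94 at the transition state. The blind forecast that the transition state would be central holds: the saddle point is central.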